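The anion on the left of `COCC1(COC)C[C:4]([C:8](=[O:9])[O-:7])([N+:10](=[O:3])[O-:5])C1>>COCC1(COC)C[C:4](=[N+:10]([O-:3])[O-:5])C1.[C:8](=[O:9])=[O:7]` is built on a four-membered ring. One ring carbon bears two methoxymethyl groups; the ring carbon opposite, C4, carries a carboxylate group through C8 and a nitro group through N10. The step drawn here, read from left to right, is a loss of carbon dioxide from a nitroacetate anion. Of the drawn bonds, C8-C4 breaks, and nothing new is joined to C4 or C8. The drawing also shows C4-N10 rising to a double bond and N10-O3 dropping to a single bond on the ring fragment. On the departing fragment, O7-C8 rises to a double bond, which gives carbon dioxide.

What should this cost? The forecaster reasoned that the electron pair left on C4 would spread onto the nitro group instead of staying on carbon. It argued that the nitro group makes the cleavage feasible at all. The forecaster judged that a neutral small molecule and a delocalized anion would supply the driving force. The change at C4 from tetrahedral to trigonal within the small ring should push the barrier up slightly. The forecaster thought that the departure of C8 would ease the surroundings of C4, and it expected the two influences to roughly balance. The methoxymethyl groups were expected to act as spectators. For the geometry, the forecaster reasoned that the carboxylate carbon would have to approach linearity and that the nitro group would have to gain double-bond character to C4 before the saddle point, so it expected a carbon-carbon distance stretched past a normal single bond.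

The path itself begins with C8-C4 measuring 1.57 Å at the reactant end of the path and reaches C8-C4 measuring 2.32 Å at the transition state. The forecast of 2.20 Å for C8-C4 is 0.12 Å shorter than the calculated value and counts as a hit. This saddle point carries a single imaginary frequency of 354i cm-1.

How far have the bonds changed there? Charges are IAO charges and bond orders are Wiberg bond orders in the IAO basis, at B3LYP-D3(BJ)/ma-def2-SVP (with p functions on hydrogen). C8-C4 has covered 78% of the way to its product bond order at the transition state, and the saddle point has a C8-C4 bond order of 0.19. Around the nitrogen, the structure has a C4-N10 bond order of 1.29, an N10-O3 bond order of 1.25 and an N10-O5 bond order of 1.24. The departing fragment has an O7-C8 bond order of 1.81 and a C8-O9 bond order of 1.81. This is a late transition state, and along the path the bonds change in one stage.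

How high is the climb to this structure? Energies are given in electronic energy at B3LYP-D3(BJ)/def2-TZVP//B3LYP-D3(BJ)/ma-def2-SVP (with p functions on hydrogen) in a conductor-like polarizable continuum model of water and a barrier is counted from the minimum at the reactant end of the path, unless something else is named; the geometries were optimised in that medium too. The barrier in electronic energy above the minimum at the reactant end of the path in a conductor-like polarizable continuum model of water, always with the saddle point and the minima on both sides as optimised at B3LYP-D3(BJ)/ma-def2-SVP (with p functions on hydrogen), comes to 16.5 kcal/mol at B3LYP-D3(BJ)/ma-def2-SVP (with p functions on hydrogen), 19.3 kcal/mol at M06-2X/def2-TZVP, 21.0 kcal/mol at ωB97M-V/def2-TZVP, 18.8 kcal/mol at ωB97X-D/def2-TZVP and 14.3 kcal/mol at B3LYP-D3(BJ)/def2-TZVP. The blind forecast of 23.0 kcal/mol for the barrier in electronic energy above the minimum at the reactant end of the path at B3LYP-D3(BJ)/def2-TZVP//B3LYP-D3(BJ)/ma-def2-SVP (with p functions on hydrogen) in a conductor-like polarizable continuum model of water lies 8.7 kcal/mol over the calculated value. Where the step ends is given by a 10.0 kcal/mol reaction energy between the minima at the two ends of the path, in electronic energy at B3LYP-D3(BJ)/def2-TZVP//B3LYP-D3(BJ)/ma-def2-SVP (with p functions on hydrogen) in a conductor-like polarizable continuum model of water.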